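I start with what the forecaster had in front of it. It had the structures and the list of bonds that change. It had the level and the medium too. It saw no number from the calculation, and I keep that limit in mind while I retell its reasoning.

Here is the step as drawn: `CC(C)(C)C[N@@H+:1](Cc1ccc(OC(=O)Oc2ccc3ccccc3c2)cc1)[C@@:9](Oc1ccccc1)(OC(C)(C)C)[O-:11].[c:6]1(cccc[nH:7]1)=[O:5]>>O([C@:9](Oc1ccccc1)([N:1](CC(C)(C)C)Cc1ccc(cc1)OC(Oc1cc2c(cccc2)cc1)=O)[OH:11])C(C)(C)C.[OH:5][c:6]1cccc[n:7]1`.

The change drawn is a proton relay through 2-pyridone which converts a zwitterionic tetrahedral adduct into the neutral form.

I read the drawing. In the substrate, N1 carries H1 and a formal positive charge. A neopentyl group and a substituted benzyl group also sit on N1. C9 is bonded to N1, to O11, to a phenoxy oxygen and to a tert-butoxy oxygen. O11 carries a formal negative charge. The pyridone is a six-membered ring, with H7 on N7 and O5 double-bonded to C6. Two bonds form, O11-H7 and H1-O5. Two bonds break, N1-H1 and N7-H7.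

Now the forecaster's reasoning. The forecaster pictured the pyridone as a shuttle between the two charged sites. The forecaster pictured N7 handing H7 to O11 and O5 taking H1 from N1. The forecaster reasoned that separated charges would be very costly in the gas phase. It expected a barrier set only by the cost of moving protons. It thought zero-point and entropy effects would flatten that barrier further. The forecaster judged O11 to be the strongest base present. It reasoned that H7 should sit close to O11 at the transition state. It thought O5 would stay a weak base until the ring had lost H7. It expected the forming H1-O5 bond to be long at the saddle point.

I turn to the calculation. One convention comes before any energy: gas-phase free energy (Grimme's treatment of low modes, 1 atm and 298 K) is meant, measured from the minimum on the reactant side; in that minimum the molecules lie together as one complex.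

Coordinates and energies were computed with OrbMol v2, which is a neural network potential.

I take the height of the saddle point. The computation gives a barrier of 4.9 kcal/mol; the blind forecast of 4.0 kcal/mol for the barrier turned out 0.9 kcal/mol too low. For the step as a whole I note a reaction energy of 2.2 kcal/mol, from the first minimum to the last, where the products lie together as one complex. The barrier counts from one arrangement and conformer of the partners, and a lower one may exist.

Now the bonds. I fix one meaning: GFN2-xTB provided the Wiberg bond orders.

I begin with N7-H7. The reactant has N7-H7 at 1.04 Å at the reactant end. The saddle point has N7-H7 of length 1.58 Å at the saddle point, with an N7-H7 bond order of 0.16.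

I commit to N1-H1 next. The reactant has N1-H1 measuring 1.04 Å at the path's reactant end. The saddle point has an N1-H1 separation of 1.20 Å in the transition state, with an N1-H1 bond order of 0.54. N7-H7 at the saddle, 1.58 Å, is longer than N1-H1, 1.20 Å.

Now the two heavy-atom bonds on the list. The saddle point shows a C9-O11 bond order of 1.07 at the transition state and an O5-C6 bond order of 1.29.

On to O11-H7. The optimised structure has O11-H7 at 1.04 Å at the saddle point; the guess of 1.10 Å for O11-H7 turned out 0.06 Å too long. Beside that stands an O11-H7 bond order of 0.69. In the product I find an O11-H7 distance of 0.99 Å in the path's last minimum.

The remaining bond is H1-O5. The product shows H1-O5 measuring 0.99 Å at the path's end. The saddle point carries an H1-O5 bond order of 0.34 in the transition state. The geometry there has H1-O5 of length 1.31 Å at the transition state; the forecast of 1.35 Å for H1-O5 lay 0.04 Å too long. The potential was built to copy ωB97M-V with def2-TZVPD. To agree with DFT on like steps, the energy of the saddle point was lowered by three tenths of a kcal/mol.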